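Let us begin with what the forecaster had on the board: the structures, the bonds that change, the level and the medium, and no number of any kind from the calculation. It could see connections and formal charges, and it could see neither a geometry of the saddle point nor an energy. We write the step out: `CC[C:2]#[N+:8][CH2-:5].C[C:7]#[C:4]C>>CC[C:2]1=[N:8][CH2:5][C:4](C)=[C:7]1C`. As drawn, from left to right, this step is a 1,3-dipolar cycloaddition of a nitrile ylide to an alkyne. Partner A is `[CH2-:5][N+:8]#[C:2]CC`, which bears C2, C5 and N8, and partner B is `C[C:7]#[C:4]C`, which bears C4 and C7.

Now we read the drawing. In partner A, C2 carries the ethyl group and is triply bonded to N8, which bears the formal plus charge. C5 is the methylene end and bears the formal minus charge. In partner B, C7 and C4 are joined by a triple bond, and each carries one methyl group. Two bonds form, C2-C7 and C5-C4. The product as drawn has a five-membered ring. In that product C2 is double bonded to N8, and C7 is double bonded to C4.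

That is all the drawing gives us, and from here we follow the forecaster's reasoning. The forecaster reasoned that partner A should be a strongly nucleophilic dipole with its frontier orbital concentrated on C5, but it probably mistook the end, since the HOMO of a simple nitrile ylide is usually largest on the nitrile carbon, here C2. It reasoned from its premise that partner A should donate into partner B through C5. The forecaster expected C5-C4 to be the short contact at the transition state. It expected C2-C7 to be clearly longer, since C2 should engage only after partner A bends and C5 commits. The forecaster reasoned that a reactive, high-lying dipole should make the climb easy. It argued that the two methyl groups should still add a small cost. The forecaster expected a strongly exothermic step, and it concluded that the transition state should come early, with both new bonds still long.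

Now we turn to the calculation, and we take the height of the climb. What follows is electronic energy at ωB97M-V/def2-TZVP on geometries from B3LYP-D3(BJ)/def2-SVP in the gas phase, with each barrier counted from the complex of the two partners, wherever nothing else is named. A preliminary figure on the board is a 9.5 kcal/mol barrier at B3LYP-D3(BJ)/def2-SVP in the gas phase, in electronic energy, above the separated molecules. The figure we want to discuss is a 16.5 kcal/mol barrier at ωB97M-V/def2-TZVP//B3LYP-D3(BJ)/def2-SVP in the gas phase, in electronic energy, above the complex of the two partners. The blind forecast of 12.0 kcal/mol for the barrier in electronic energy above the complex of the two partners at ωB97M-V/def2-TZVP//B3LYP-D3(BJ)/def2-SVP in the gas phase lies 4.5 kcal/mol under the calculated value.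

What does each molecule pay at the top of that climb? The electronic distortion energy of partner B at B3LYP-D3(BJ)/def2-SVP in the gas phase, 8.7 kcal/mol, is smaller than that of partner A, 10.8 kcal/mol. Opposite those two costs we write an electronic interaction energy of -10.1 kcal/mol between the two distorted partners at the transition state at B3LYP-D3(BJ)/def2-SVP in the gas phase. For the whole step we write a reaction energy of -90.1 kcal/mol at ωB97M-V/def2-TZVP//B3LYP-D3(BJ)/def2-SVP in the gas phase, in electronic energy, between the minima at the two ends of the path.

Next comes the geometry, one contact at a time. The optimised saddle point has a C2-C7 distance of 2.45 Å at the transition state. The forecast of 2.65 Å for C2-C7 is 0.20 Å longer than the calculated value. For the other contact the calculation has a C5-C4 distance of 2.49 Å. The forecast of 2.25 Å for C5-C4 is 0.24 Å shorter than the calculated value. For scale, the product has a C2-C7 distance of 1.49 Å at the product end of the path and a C5-C4 distance of 1.51 Å.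

How far have the bonds come at the saddle point? Charges are IAO charges and bond orders are Wiberg bond orders in the IAO basis, at B3LYP-D3(BJ)/def2-SVP. The two new contacts stand as C2-C7 with a bond order of 0.20 at the transition state and C5-C4 with a bond order of 0.20. Inside the partners we read C7-C4 with a bond order of 2.57 and C5-N8 with a bond order of 1.45. The two forming bonds have made 20% of their change in bond order on average. The blind forecast that the transition state would be early holds: the transition state is early.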